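Look first at what sits on the reacting atoms. In `C/[N:1]=[C:3](\O)[C:8](O)=[CH2:7]` the chain runs N1, C3, C8, C7: an imine nitrogen with a methyl group, then C3, then C8 with its hydroxy group, then the methylene end C7. What has to happen? C7-N1 forms and closes a ring of four atoms, as you see in `C/[N:1]=[C:3](\O)[C:8](O)=[CH2:7]>>C[N:1]1[CH2:7][C:8](O)=[C:3]1O`. Along the way C8-C7 drops to a single bond, C3-C8 rises to a double bond, and C3-N1 drops to a single bond.

Now the one change. In the hydroxy member C3 bears a hydroxy group; in the methyl member, `C/[N:1]=[C:3](\C)[C:8](O)=[CH2:7]`, C3 bears a methyl group. Where is that relative to the reacting atoms? C3 is itself a reacting atom, bonded directly to N1, the atom that receives the new bond.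

What would you say from the structures alone? The forecaster reasoned that the oxygen lone pair on C3 conjugates with the carbon-nitrogen double bond and stabilises the open chain. It reasoned that this stabilisation would be given back on the way to the twisted transition state as that double bond is used up. The forecaster thought that the product of the hydroxy member would offer scant driving force. A methyl group was expected to be only a weak donor, and the forecaster expected the methyl member to show the lower barrier.

Before any energy, the convention: the level is ωB97M-V/def2-TZVP//B3LYP-D3(BJ)/def2-SVP in the gas phase and the energies are given in electronic energy, unless something else is named; a barrier is counted from the minimum at the reactant end of the path. On which of the two it is: the blind forecast that the methyl member would have the lower barrier holds: the barrier in electronic energy above the minimum at the reactant end of the path at ωB97M-V/def2-TZVP//B3LYP-D3(BJ)/def2-SVP in the gas phase for the hydroxy member, 59.3 kcal/mol, is higher than that for the methyl member, 51.1 kcal/mol. Stated as a difference, the barrier in electronic energy above the minimum at the reactant end of the path at ωB97M-V/def2-TZVP//B3LYP-D3(BJ)/def2-SVP in the gas phase of the hydroxy member lies 8.2 kcal/mol above that of the methyl member. The blind forecast of 3.0 kcal/mol for the gap by which the methyl member would lie below the other, both barriers taken in electronic energy above the minimum at the reactant end of the path at ωB97M-V/def2-TZVP//B3LYP-D3(BJ)/def2-SVP in the gas phase, came out 5.2 kcal/mol too small.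

Now turn to the two transition states, starting with the forming bond. How long is it? In the optimised structures, C7-N1 at the transition state of the methyl member, 2.03 Å, and that bond at the transition state of the hydroxy member, 2.02 Å, are about the same. As for the place along the path, the transition state is central in both members. And where does the step end? At the product side, the reaction energy in electronic energy between the minima at the two ends of the path at ωB97M-V/def2-TZVP//B3LYP-D3(BJ)/def2-SVP in the gas phase for the methyl member, 18.1 kcal/mol, is lower than that for the hydroxy member, 29.6 kcal/mol.

Finally, the geometry's own level. There the hydroxy member shows a barrier for the hydroxy member of 59.4 kcal/mol in electronic energy above the minimum at the reactant end of the path at B3LYP-D3(BJ)/def2-SVP in the gas phase. The methyl member has a barrier for the methyl member of 50.3 kcal/mol in electronic energy above the minimum at the reactant end of the path at B3LYP-D3(BJ)/def2-SVP in the gas phase.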